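Question: in the step `C=CC[N+:7](=[CH2:3])[O-:1].C/[CH:6]=[CH:8]/C=O>>C=CC[N:7]1[CH2:3][C@@H:6](C)[C@H:8](C=O)[O:1]1`, which bonds change between the labelled atoms, and how high is the barrier?

The ring of atoms in which the bonds change has five members at the saddle point: O1, N7, C3, C6 and C8. The step drawn here, read from left to right, is a 1,3-dipolar cycloaddition of a nitrone to an alkene. The saddle point is endo, with formyl as the reference group, and s-cis. The nitrone `C=CC[N+:7](=[CH2:3])[O-:1]` has a formal positive charge on N7 and a formal negative charge on O1; N7 carries an allyl group and is double-bonded to the methylene carbon C3. The alkene `C/[CH:6]=[CH:8]/C=O` has a trans double bond that joins C6, which bears a methyl group, to C8, which bears the formyl group. C3-C6 forms, and O1-C8 forms. C3-N7 drops to a single bond, and C6-C8 drops to a single bond. The product `C=CC[N:7]1[CH2:3][C@@H:6](C)[C@H:8](C=O)[O:1]1` is an isoxazolidine in which N7 and O1 are neutral; C6 and C8 are stereocentres, each bearing one hydrogen.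

In this class two molecules meet at the saddle point; its barriers here are measured from the separated molecules, at B3LYP-D3(BJ)/def2-SVP, gas phase, on that level's own geometries and harmonic frequencies. A barrier with zero-point energy is the electronic barrier plus the change in the energy that vibrations retain at absolute zero. This step's barrier: 2.1 kcal/mol in electronic energy, 4.0 kcal/mol with zero-point energy; the correction is +1.9 kcal/mol. Among 319 steps of this class the correction runs from +1.2 kcal/mol to +1.9 kcal/mol in four cases of five, with +1.6 kcal/mol as its median; the step told here lies at the upper end of that range. Adding 1.6 kcal/mol to the electronic barrier of each of these steps gave the one with zero-point energy to within 0.4 kcal/mol in at least four cases in five: the margin to keep. Applied here the rule yields 3.7 kcal/mol, the calculation 4.0 kcal/mol; that leaves 0.3 kcal/mol, which is inside the margin. This step's electronic barrier is better taken from ωB97M-V/def2-TZVP, which on the same geometries gives 9.5 kcal/mol.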